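I start with what the forecaster could see: the structures, the bonds that change, the level and the medium. It could not see a single energy, length or bond order. So I look at the drawing first, just as it did.

The step as drawn is `C1CC1[C:3]#[N+:8][O-:1].O=C/[CH:9]=[CH:2]/c1ccco1>>O=C[C@H:9]1[C:3](C2CC2)=[N:8][O:1][C@@H:2]1c1ccco1`. As drawn, from left to right, this step is a 1,3-dipolar cycloaddition of a nitrile oxide to an alkene. Partner A is `[O-:1][N+:8]#[C:3]C1CC1`, which bears O1, C3 and N8, and partner B is `O=C/[CH:9]=[CH:2]/c1ccco1`, which bears C2 and C9.

I read off the atoms. C3 carries the cyclopropyl group and is bonded to N8. N8 is bonded to O1. N8 bears the formal plus charge and O1 the formal minus charge. On the other molecule, C9 carries the aldehyde group and C2 carries the furan ring. Two bonds form, C3-C9 and O1-C2. C9-C2 drops to a single bond, and C3-N8 drops from a triple to a double bond. The new ring has five atoms: C3, N8, O1, C2 and C9.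

Now the forecaster's line of thought. The forecaster reasoned, mistakenly, that the carbonyl would make C9 the electron-poor end of the double bond, when that end is really the β carbon, C2. It reasoned that the furan ring would let C2 bear partial positive charge. The forecaster expected C3 to reach toward C9 at the shorter distance, and it expected O1 to stay further from C2. The forecaster expected an early transition state. The forecaster reasoned that the lost translational and rotational freedom would add to the enthalpic barrier of joining two molecules.

I take those expectations to the calculation, one at a time.

How many stages does the path have? The path has a single stage. The saddle point has a single imaginary frequency of 387i cm-1.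

First the geometry. The optimised saddle point has a C3-C9 distance of 2.12 Å at the transition state. The forecast of 2.18 Å for C3-C9 turned out 0.06 Å too long, which counts as a hit. The other forming bond comes with an O1-C2 distance of 2.32 Å. The forecast of 2.42 Å for O1-C2 turned out 0.10 Å too long, which counts as a hit. For scale, I set beside these a C3-C9 distance of 1.52 Å at the product end of the path and an O1-C2 distance of 1.47 Å.

Distances alone leave me short of the electronic picture, so I go to bond orders. The bond orders are of Wiberg's kind, in the IAO basis and the charges are IAO charges, at B3LYP-D3(BJ)/def2-SVP. At the saddle point I read C3-C9 with a bond order of 0.32 at the transition state and O1-C2 with a bond order of 0.22. Among the bonds already present I read C3-N8 with a bond order of 2.06, C9-C2 with a bond order of 1.44 and O1-N8 with a bond order of 1.38.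

How far have the forming bonds come? C3-C9 has covered 33% of the way to its product bond order, and O1-C2 has covered 25% of the way to its product bond order. On average the two forming bonds stand at 29% of their change in bond order. The blind forecast that the transition state would be early holds: this is an early transition state.

That settles the shape, and I move on to the energies. The level is ωB97M-V/def2-TZVP//B3LYP-D3(BJ)/def2-SVP in the gas phase, the energies are given in free energy (harmonic, 1 atm) and a barrier is counted from the separated molecules, unless something else is named.

What does it cost to bend the two molecules? Reaching the saddle-point shapes takes 20.1 kcal/mol of electronic energy to distort partner A into its transition-state shape at B3LYP-D3(BJ)/def2-SVP in the gas phase. Beside that stands 4.6 kcal/mol of electronic energy to distort partner B into its transition-state shape at B3LYP-D3(BJ)/def2-SVP in the gas phase. Once bent, the pair has an electronic interaction energy of -19.3 kcal/mol between the two distorted partners at the transition state at B3LYP-D3(BJ)/def2-SVP in the gas phase.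

Where does the step end? Overall it has a -25.0 kcal/mol reaction energy at ωB97M-V/def2-TZVP//B3LYP-D3(BJ)/def2-SVP in the gas phase, in free energy (harmonic, 1 atm), between the separate, relaxed molecules of the two sides.

Last comes the height of the pass. The climb in electronic energy comes out as a barrier of 5.3 kcal/mol at B3LYP-D3(BJ)/def2-SVP in the gas phase, in electronic energy, above the separated molecules. Next I take the free energy across the functionals. On the geometries optimised at B3LYP-D3(BJ)/def2-SVP, the saddle point's and those of the minima on both sides, the barrier in free energy (harmonic, 1 atm) above the separated molecules in the gas phase comes to 18.6 kcal/mol at B3LYP-D3(BJ)/def2-SVP, 23.9 kcal/mol at M06-2X/6-311+G(d,p), 26.5 kcal/mol at M06-2X/def2-TZVP, 25.6 kcal/mol at ωB97X-D/def2-TZVP and 22.8 kcal/mol at ωB97M-V/def2-TZVP. The blind forecast of 24.0 kcal/mol for the barrier in free energy (harmonic, 1 atm) above the separated molecules at ωB97M-V/def2-TZVP//B3LYP-D3(BJ)/def2-SVP in the gas phase turned out 1.2 kcal/mol too high, which counts as a hit.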